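In `CC(=O)c1ccc(/[CH:3]=[CH:9]/[CH2:5][SiH3:4])cc1>>CC(=O)c1ccc([C@@H:3]([CH:9]=[CH2:5])[SiH3:4])cc1` you see that Si4-C3 forms and Si4-C5 breaks. As drawn, from left to right, this step is a 1,3-silyl shift of an allylsilane. What else has to change? C5-C9 rises to a double bond, and C9-C3 drops to a single bond.

So what are you looking at in the reactant, `CC(=O)c1ccc(/[CH:3]=[CH:9]/[CH2:5][SiH3:4])cc1`? It is built on a benzene ring with two substituents para to each other: an acetyl group and a three-carbon chain. What does that chain hold? C3 is the end joined to the ring. It carries one hydrogen and is double-bonded to C9, which also carries one hydrogen. C9 is joined by a single bond to C5, a methylene carbon, and C5 bears Si4. Three hydrogens complete Si4, and C5 is its one carbon partner. The double bond is drawn trans: the ring on C3 and C5 on C9 stand on opposite sides of it. And the acetyl group? It keeps all its bonds in this step, and so does the ring.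

Now the product, `[CH2:5]=[CH:9][C@@H:3]([SiH3:4])c1ccc(C(C)=O)cc1`. What is new in it is a terminal vinyl group, with C5 as a methylene end double-bonded to C9, and a silicon-carbon bond at C3. C3 now bears the ring, one hydrogen, C9 and Si4. Those four groups differ, so C3 is a stereocentre, drawn as one configuration.

Geometries from B3LYP-D3(BJ)/def2-SVP; on them electronic energies in the gas phase, barriers from the reactant at its lowest located minimum. At M06-2X/def2-TZVP this step's barrier is 44.6 kcal/mol, at ωB97M-V/def2-TZVP 46.7 kcal/mol: a move by +2.1 kcal/mol. The 138 steps of its class computed alike show +1.5 kcal/mol in the median for that change, eight of ten between +1.1 kcal/mol and +2.0 kcal/mol: this step lies over the upper end of that span. The barrier at M06-2X/def2-TZVP with the class's median added came within 0.5 kcal/mol of the barrier at ωB97M-V/def2-TZVP in eight of ten or more of these steps: allow for as much on a next step of the class. For this step the sum is 46.1 kcal/mol and the barrier at ωB97M-V/def2-TZVP 46.7 kcal/mol: 0.6 kcal/mol apart, outside the allowance; with nothing added the two barriers lie 2.1 kcal/mol apart; this step is one of the 138 steps counted.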